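Student: If a paper quotes one barrier for this rearrangement, how much does that number move when the level of theory changes?

Tutor: Let us begin with the molecule, `C=[C:7]([CH:6]=O)/[C:4](C)=[N:8]/O`. C7 is an alkene carbon that carries three things: a terminal methylene group, the formyl carbon C6, and C4. C4 bears a methyl group and is double-bonded to N8, and N8 carries a hydroxyl group. Now look at the product, `C=[C:7]=[C:4](C)[N:8](O)[CH:6]=O`. The formyl group has left C7 and sits on N8. So C7-C6 breaks and C6-N8 forms. In the drawing, C4-N8 drops to a single bond and C4-C7 rises to a double bond. C7 then holds two double bonds, one to the methylene carbon and one to C4, while N8 has three single bonds: to C4, to the hydroxyl oxygen and to C6.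

Count the atoms that take part: C6, C7, C4 and N8. At the saddle point these reacting atoms form a ring of four atoms, with C6 passing from one end of the chain C7, C4, N8 to the other.

That is what the drawings tell us. They leave several questions open. How high is the climb to that four-membered arrangement? What do the other functionals say about it? And how does the product end of the path stand in energy against the reactant end?

Before any energy, the convention: the level is B3LYP-D3(BJ)/def2-SVP in the gas phase and the energies are given in electronic energy, unless something else is named; a barrier is counted from the minimum at the reactant end of the path. The saddle point and the minima on both sides were optimised there, and every other level is a single point on those geometries.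

At the geometry's own level the calculation gives a 55.7 kcal/mol barrier in electronic energy above the minimum at the reactant end of the path at B3LYP-D3(BJ)/def2-SVP in the gas phase. With the same functional and basis set minus the dispersion term, it gives a 55.2 kcal/mol barrier in electronic energy above the minimum at the reactant end of the path at B3LYP/def2-SVP//B3LYP-D3(BJ)/def2-SVP in the gas phase. Turning to the next functional, we find a 57.2 kcal/mol barrier in electronic energy above the minimum at the reactant end of the path at M06-2X/def2-TZVP//B3LYP-D3(BJ)/def2-SVP in the gas phase. The last functional yields a 57.5 kcal/mol barrier in electronic energy above the minimum at the reactant end of the path at ωB97M-V/def2-TZVP//B3LYP-D3(BJ)/def2-SVP in the gas phase.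

Now the reaction energies, in the same order. The geometry's own level gives a reaction energy of 15.9 kcal/mol in electronic energy between the minima at the two ends of the path at B3LYP-D3(BJ)/def2-SVP in the gas phase. Next comes a reaction energy of 15.1 kcal/mol in electronic energy between the minima at the two ends of the path at B3LYP/def2-SVP//B3LYP-D3(BJ)/def2-SVP in the gas phase. Then the calculation gives a reaction energy of 14.8 kcal/mol in electronic energy between the minima at the two ends of the path at M06-2X/def2-TZVP//B3LYP-D3(BJ)/def2-SVP in the gas phase. The final entry is a reaction energy of 16.4 kcal/mol in electronic energy between the minima at the two ends of the path at ωB97M-V/def2-TZVP//B3LYP-D3(BJ)/def2-SVP in the gas phase.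

Your question was about the movement of the barrier, so here are the shifts against the geometry's own level, one by one. Going from B3LYP-D3(BJ)/def2-SVP to B3LYP/def2-SVP//B3LYP-D3(BJ)/def2-SVP, in electronic energy in the gas phase, moves the barrier, counted from the minimum at the reactant end of the path, by 0.6 kcal/mol, which counts as about the same. Going from B3LYP-D3(BJ)/def2-SVP to M06-2X/def2-TZVP//B3LYP-D3(BJ)/def2-SVP, in electronic energy in the gas phase, raises the barrier, counted from the minimum at the reactant end of the path, by 1.5 kcal/mol. Going from B3LYP-D3(BJ)/def2-SVP to ωB97M-V/def2-TZVP//B3LYP-D3(BJ)/def2-SVP, in electronic energy in the gas phase, raises the barrier, counted from the minimum at the reactant end of the path, by 1.8 kcal/mol.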